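Which bonds have to be made and which broken in `CC(=O)c1ccc([SiH2:6][C:5](C)=[O:3])cc1>>CC(=O)c1ccc([SiH2:6][O:3][C:5]C)cc1`? Si6-O3 has to be made, Si6-C5 has to be broken, and C5-O3 drops to a single bond.

As drawn, from left to right, this step is a 1,2-shift of silicon from carbon to oxygen in an acylsilane.

Look at the reactant on the left: what is it? You have a benzene ring of six carbons with two substituents, para to each other. One is an acetyl group, and you will find it unchanged on both sides of the arrow. The other is the silyl group, and that is where you should put your finger.

What does Si6 carry? It has four neighbours: two hydrogens, a ring carbon and C5. And C5? It is a carbonyl carbon, with a double bond to O3, a methyl group and its bond to Si6. O3 has C5 as its one neighbour. Notice that you are looking at two carbonyl groups in one molecule. The acetyl carbonyl on the ring carries no labels, and none of its bonds stands among the changes.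

Now turn to the right-hand side. What is new there? The new bond is Si6-O3, and O3 now bears two neighbours, Si6 and C5. C5 bears just O3 and its methyl group, with no hydrogen on it. Si6 bears O3 in the place of C5, beside its two hydrogens and its ring carbon. You can read both sides as neutral molecules, made of the same atoms.

Gas phase, electronic energies, barriers from the reactant at its lowest located minimum; the geometries come from B3LYP-D3(BJ)/def2-SVP.

Between M06-2X/def2-TZVP and ωB97M-V/def2-TZVP this step's barrier moves by -0.2 kcal/mol: from 27.4 kcal/mol to 27.2 kcal/mol.

Eight of ten of the 81 steps of its class computed alike show a move between -0.4 kcal/mol and +0.1 kcal/mol, with a median of -0.2 kcal/mol: this step lies inside that span.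

Between M06-2X/def2-TZVP and ωB97M-V/def2-TZVP the class's median move is small, -0.2 kcal/mol: on a next step of this class computed alike it is the allowance that counts: 0.3 kcal/mol around the barrier at M06-2X/def2-TZVP with the median added, as in eight of ten or more of these steps.

On this step itself 27.4 kcal/mol with the median added gives 27.2 kcal/mol, 0.0 kcal/mol from the 27.2 kcal/mol at ωB97M-V/def2-TZVP: within that allowance; without the median added the miss is 0.2 kcal/mol; this step is itself among the 81 steps counted.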